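Drawn structures first: `N#Cc1cccc([CH2:7][OH:4])c1.FC[CH:2]=[O:5]>>N#Cc1cccc([CH:7]=[O:4])c1.FC[CH2:2][OH:5]`. C7 hangs on a benzene ring that carries a cyano group in the meta position, and C7 also bears H7 and the hydroxyl oxygen O4 with its H4. C2 is an aldehyde carbon, double-bonded to O5, with a fluoromethyl group next to it. As drawn, from left to right, this step is an uncatalysed transfer of two hydrogens from an alcohol to a carbonyl group. As drawn, H7-C2 and H4-O5 form, H7-C7 and O4-H4 break, C7-O4 rises to a double bond and C2-O5 drops to a single bond.

The forecaster reasoned that both hydrogens would have to move in one ordered transition state with no metal or base present. It thought the carbon-hydrogen bond at C7 would be strong and unpolarised toward hydride loss. It expected the aryl ring to help at C7 and the cyano group to blunt that help. It also expected the fluoromethyl group to make C2 readier to accept hydride. Overall it expected a barrier above those of typical polar additions.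

For the two sides, the forecaster reasoned that the new aldehyde would gain from conjugation with the ring. It thought the fluorinated aldehyde would start out destabilised. It expected both changes to favour the products.

One convention for these notes: unless something else is named, an energy here is an electronic energy at ωB97M-V/def2-TZVP on geometries from B3LYP-D3(BJ)/def2-SVP in the gas phase and a barrier is counted from the separated molecules. For this step the calculation gives a barrier of 24.7 kcal/mol at ωB97M-V/def2-TZVP//B3LYP-D3(BJ)/def2-SVP in the gas phase, in electronic energy, above the separated molecules. The blind forecast of 38.0 kcal/mol for the barrier in electronic energy above the separated molecules at ωB97M-V/def2-TZVP//B3LYP-D3(BJ)/def2-SVP in the gas phase was 13.3 kcal/mol too high.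

Now the kinds of energy, one at a time. Zero-point energy comes in first, with a barrier of 22.4 kcal/mol at ωB97M-V/def2-TZVP//B3LYP-D3(BJ)/def2-SVP in the gas phase, in electronic energy with zero-point energy, above the separated molecules. Enthalpy comes to a barrier of 21.5 kcal/mol at ωB97M-V/def2-TZVP//B3LYP-D3(BJ)/def2-SVP in the gas phase, in enthalpy, above the separated molecules. Free energy comes to a barrier of 35.2 kcal/mol at ωB97M-V/def2-TZVP//B3LYP-D3(BJ)/def2-SVP in the gas phase, in free energy (harmonic, 1 atm), above the separated molecules. The other standard state gives a barrier of 33.3 kcal/mol at ωB97M-V/def2-TZVP//B3LYP-D3(BJ)/def2-SVP in the gas phase, in free energy (harmonic, 1 M), above the separated molecules.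

The treatment of low modes after Grimme places each vibration's entropy between that of a harmonic oscillator and that of a free rotor, closer to the rotor the softer the vibration, and it leaves zero-point energy and enthalpy harmonic. With that treatment the step has a barrier of 36.1 kcal/mol at ωB97M-V/def2-TZVP//B3LYP-D3(BJ)/def2-SVP in the gas phase, in free energy (low modes after Grimme, 1 atm), above the separated molecules. Its counterpart on the other standard state is a barrier of 34.2 kcal/mol at ωB97M-V/def2-TZVP//B3LYP-D3(BJ)/def2-SVP in the gas phase, in free energy (low modes after Grimme, 1 M), above the separated molecules.

Next, the level of theory on unchanged geometries: one set of structures, the saddle point and the minima on both sides as optimised at B3LYP-D3(BJ)/def2-SVP, gives a barrier in electronic energy above the separated molecules in the gas phase of 14.5 kcal/mol at B3LYP-D3(BJ)/def2-SVP, 23.5 kcal/mol at M06-2X/6-311+G(d,p), 19.2 kcal/mol at ωB97X-D/def2-SVP and 24.7 kcal/mol at ωB97M-V/def2-TZVP. Set against B3LYP-D3(BJ)/def2-SVP, M06-2X/6-311+G(d,p)//B3LYP-D3(BJ)/def2-SVP raises the barrier, counted from the separated molecules, by 9.0 kcal/mol; both barriers are in electronic energy in the gas phase. Set against B3LYP-D3(BJ)/def2-SVP, ωB97X-D/def2-SVP//B3LYP-D3(BJ)/def2-SVP raises the barrier, counted from the separated molecules, by 4.7 kcal/mol; both barriers are in electronic energy in the gas phase.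

Last, where the step leads. The path ends with a -1.6 kcal/mol reaction energy at ωB97M-V/def2-TZVP//B3LYP-D3(BJ)/def2-SVP in the gas phase, in electronic energy, between the minima at the two ends of the path. The same path shows a -1.9 kcal/mol reaction energy at B3LYP-D3(BJ)/def2-SVP in the gas phase, in electronic energy, between the minima at the two ends of the path. The two sides have a -6.1 kcal/mol reaction energy at ωB97M-V/def2-TZVP//B3LYP-D3(BJ)/def2-SVP in the gas phase, in electronic energy, between the separate, relaxed molecules of the two sides. The blind forecast of -5.0 kcal/mol for the reaction energy in electronic energy between the separate, relaxed molecules of the two sides at ωB97M-V/def2-TZVP//B3LYP-D3(BJ)/def2-SVP in the gas phase was 1.1 kcal/mol too high, which counts as a hit.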